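`FC(F)[C:6]#[N+:2][S-:3].FC(F)(F)/[N:8]=[CH:9]/c1ccccc1>>FC(F)[C:6]1=[N:2][S:3][C@@H:9](c2ccccc2)[N:8]1C(F)(F)F`

`[CH:6]#[N+:2][S-:3].FC(F)(F)/[N:8]=[CH:9]/c1ccccc1>>FC(F)(F)[N:8]1[CH:6]=[N:2][S:3][C@H:9]1c1ccccc1`

The two reactions shown share their class: either one, taken from left to right as drawn, is a 1,3-dipolar cycloaddition of a nitrile sulfide to an imine.

The difluoromethyl member and the hydrogen member have the same imine on the left-hand side: N8 carries the trifluoromethyl group, C9 carries the phenyl group and a hydrogen atom, and N8 and C9 share a double bond. Beside it stands a nitrile sulfide, a chain of the three atoms C6, N2 and S3, with a triple bond between C6 and N2, a positive formal charge on N2 and a negative formal charge on S3. The right-hand side of each member is one molecule, with a five-membered ring of C6, N2, S3, C9 and N8. Two new bonds appear in it: C6-N8 joins the carbon end of the nitrile sulfide to the imine nitrogen, and S3-C9 joins the sulfur end to the imine carbon. No connection between atoms is gone. The triple bond C6-N2 is a double bond on the right-hand side, N8-C9 drops to a single bond, and the formal charges on N2 and S3 are absent. The one group changed is the substituent on C6: a difluoromethyl group in the difluoromethyl member, a hydrogen atom in the hydrogen member. C6 is an atom whose bonds change, and the group stands directly on it on each side: at the carbon end of the nitrile sulfide on the left, on the ring carbon between N2 and N8 on the right.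

Structures are not part of the comparison: reactants and products are those of B3LYP-D3(BJ)/def2-SVP, and so are the harmonic frequencies; the four reaction energies are computed at B3LYP-D3(BJ)/def2-SVP for the gas phase; either member's reaction energy is a difference between the separate, relaxed molecules of the two sides: right-hand side less left-hand side; a difference of 1.0 kcal/mol or less is too close to call; above that, the lower reaction energy is the more negative or less positive one; in the free energies the temperature is 298.15 K and each molecule is an ideal gas at 1 atm; a product that is one molecule has less free motion than the two reactants had, and only the free energy counts that loss of entropy.

The difluoromethyl member's reaction energy in electronic energy amounts to -40.4 kcal/mol, the hydrogen member's to -38.8 kcal/mol: a difference of 1.6 kcal/mol, and the difluoromethyl member lies lower.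

The reaction energies in free energy are -22.6 kcal/mol (the difluoromethyl member) and -23.5 kcal/mol (the hydrogen member): too close to call, the difference being 0.9 kcal/mol.

The difference, the hydrogen member's reaction energy less the difluoromethyl member's, is itself a reaction energy: that of a formal exchange, the hydrogen member's reaction run forwards and the difluoromethyl member's run backwards.

From electronic energy to free energy, +17.8 kcal/mol is the shift of the difluoromethyl member's reaction energy and +15.3 kcal/mol that of the hydrogen member's; that takes the difference from +1.6 kcal/mol to -0.9 kcal/mol: a change of 2.5 kcal/mol.

In this class, where 71 pairs of 58 reactions are counted, the median sizes are 17.4 kcal/mol for the shift of a reaction energy and 0.6 kcal/mol for the change of a difference; in eight pairs out of ten the change stays at 1.9 kcal/mol or less; a lower member can be named in electronic energy in 54 pairs: in free energy the same member is lower in 49, the other in none, and the call is too close in 5; the pairs counted for the class include this pair.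

If a pair is a new one of this class, estimate the difference in free energy by the one in electronic energy; eight times out of ten the two lie within 1.9 kcal/mol; in 49 of the 54 ranked pairs the lower member stays the same; single reaction energies are shifted at least twice as much, 17.4 kcal/mol against 0.6 kcal/mol in the median; the counts compare one setting with the other and give no verdict on the harmonic treatment.

The rule, applied to this pair, misses by 2.5 kcal/mol, outside the 1.9 kcal/mol allowed; and a ranking is possible in electronic energy (the difluoromethyl member lower) but not in free energy.

How often such an estimate holds was counted on some computed cases of the class; for further cases it may hold less often.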